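The forecaster had before it only the two drawn molecules, the bonds that change, and the question; no energy, distance or bond order from any calculation was available to it. What the drawings show can be stated plainly. To name the two molecules, partner A is `[CH2:6]=[CH:2][C:9](=[O:1])c1ccco1`, which bears O1, C2, C6 and C9, and partner B is `[CH:8]1=[CH:3]OCC1`, which bears C3 and C8. In partner A a furan ring is attached to the carbonyl carbon C9, which carries the oxygen O1 and the vinyl group made of C2 and C6. Partner B is a five-membered cyclic enol ether in which C3 is bonded to the ring oxygen and C8 is its neighbour across the double bond. Two bonds form, C6-C8 and O1-C3. In the product, `[CH:2]1=[C:9](c2ccco2)[O:1][C@@H:3]2OCC[C@@H:8]2[CH2:6]1`, a new six-membered ring containing O1 is fused to the saturated five-membered ether ring. Within that new ring C2-C9 rises to a double bond, while C9-O1, C6-C2 and C8-C3 drop to single bonds. The reacting atoms make up a ring of six at the transition state, and the arrangement treated is the exo one.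

The forecaster reasoned that the carbonyl group next to the vinyl group would make C6 the electrophilic end of partner A. It reasoned that the ring oxygen of partner B would push electron density onto C8. The carbon-carbon bond was therefore expected to develop ahead of the carbon-oxygen bond, since C3 was thought to become electrophilic only as charge shifts during the approach. The forecaster thought that the furan substituent would weaken the electrophile somewhat while stabilising the developing charge, and it concluded that the net effect on the barrier should cancel out. The height it expected was the one it judged typical of cycloadditions of this kind. The forecaster argued that an activated nucleophilic partner and a release of energy should place the transition state close to the reactants. The carbon-carbon contact was accordingly expected to be still stretched, and the carbon-oxygen contact was expected to be considerably more so.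

Geometry comes first among the computed results. The optimised saddle point has C6-C8 measuring 2.04 Å at the transition state. On this carbon-carbon contact, the forecast of 2.08 Å for C6-C8 is 0.04 Å longer than the calculated value and counts as a hit. The second new bond joins the carbonyl oxygen to the oxygen-bearing carbon of partner B, and the same structure shows O1-C3 measuring 2.32 Å. The forecast of 2.70 Å for O1-C3 is 0.38 Å longer than the calculated value. For reference, the finished ring has C6-C8 measuring 1.54 Å at the product end of the path and O1-C3 measuring 1.44 Å.

Distances alone do not say how much bonding is present, and a convention is needed for that: by bond order is meant the Wiberg bond order in the IAO basis, by charge the IAO charge, at B3LYP-D3(BJ)/def2-SVP. On that scale C6-C8 has covered 47% of the way to its product bond order at the transition state, while O1-C3 has covered 21% of the way to its product bond order. The analysis also returns a synchronicity of 0.61 at the transition state. The bonds already present in the drawn reactants have moved as well, with a C6-C2 bond order of 1.42 at the transition state and a C8-C3 bond order of 1.38. Averaging over the new bonds, on average the two forming bonds stand at 34% of their change in bond order. As to where the saddle point lies along the path, the blind forecast that the transition state would be early holds: the transition state is early.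

The direction of electron flow between the two molecules can be read from the frontier orbitals and from the fragment charges. For the orbitals, the gap from the HOMO of partner B to the LUMO of partner A at B3LYP-D3(BJ)/def2-SVP, 3.6 eV, is smaller than the gap from the HOMO of partner A to the LUMO of partner B at B3LYP-D3(BJ)/def2-SVP, 7.6 eV. At the saddle point partner B has given up 0.27 e of charge at the transition state. One atom shows how this is distributed: C3 carries 0.06 e on C3 at the reactant end of the path and 0.17 e on C3 at the transition state.

The energies remain, and their convention has to be fixed before any is quoted: the level is B3LYP-D3(BJ)/def2-TZVP//B3LYP-D3(BJ)/def2-SVP in the gas phase and the energies are given in electronic energy, unless something else is named; a barrier is counted from the complex of the two partners. The profile itself is simple, in that the path has a single stage. Between its end points the calculation finds a reaction energy in electronic energy between the minima at the two ends of the path at B3LYP-D3(BJ)/def2-TZVP//B3LYP-D3(BJ)/def2-SVP in the gas phase that comes to -17.6 kcal/mol. The climb to the saddle point comes out as a 21.4 kcal/mol barrier in electronic energy above the complex of the two partners at B3LYP-D3(BJ)/def2-TZVP//B3LYP-D3(BJ)/def2-SVP in the gas phase. Regarding that height, the blind forecast of 16.5 kcal/mol for the barrier in electronic energy above the complex of the two partners at B3LYP-D3(BJ)/def2-TZVP//B3LYP-D3(BJ)/def2-SVP in the gas phase lies 4.9 kcal/mol under the calculated value. On the same geometries the more reliable ωB97M-V/def2-TZVP puts this step's reaction energy about 7 kcal/mol lower than B3LYP-D3(BJ)/def2-TZVP does, which would make it about -25 kcal/mol.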